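`CCC[CH2:4][OH:8].COC(OC)[CH:5]=[O:9]`

Bonds to keep straight in this step: H4-C5 and H8-O9 form, H4-C4 and O8-H8 break. The reaction as drawn is `CCC[CH2:4][OH:8].COC(OC)[CH:5]=[O:9]>>CCC[CH:4]=[O:8].COC(OC)[CH2:5][OH:9]`.

As drawn, from left to right, this step is an uncatalysed transfer of two hydrogens from an alcohol to a carbonyl group.

Left side first. The alcohol `CCC[CH2:4][OH:8]` has C4 at the end of a propyl chain; C4 carries O8 and H4, and O8 carries H8. The other molecule, `COC([CH:5]=[O:9])OC`, has C5 double-bonded to O9, and the carbon next to C5 bears two methoxy groups.

Now the right side. In `CCC[CH:4]=[O:8]` H4 and H8 are gone from C4 and O8. C4-O8 rises to a double bond. In `COC([CH2:5][OH:9])OC` the former H4 is bonded to C5 and the former H8 is bonded to O9. C5-O9 drops to a single bond. So both hydrogens go across from one molecule to the other, one from carbon to carbon, one from oxygen to oxygen. Six atoms carry the drawn changes: H8, H4, C4, O8, C5 and O9. The propyl chain and the two methoxy groups carry none of them.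

Two conventions to fix for later reading. Unless the sentence names something else, read every energy as electronic energy at B3LYP-D3(BJ)/def2-SVP in the gas phase and every barrier as measured from the complex of the two partners. Also, the charges are IAO charges and the bond orders are of Wiberg's kind, in the IAO basis.

Now the path itself, from the alcohol side. Take H4 on C4 and H8 on O8, and keep C5 and O9 in view: once 1% of the stretch of the path in which the bonds change lies behind, the electronic energy at B3LYP-D3(BJ)/def2-SVP in the gas phase has come to 10.5 kcal/mol above the complex of the two partners; H4-C5 measures 1.87 Å (bond order 0.06), H8-O9 measures 1.70 Å (0.09), H4-C4 measures 1.11 Å (0.87), O8-H8 measures 0.98 Å (0.78).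

Where does the transition state lie? The transition state comes at 50% of the stretch of the path in which the bonds change. How far have H4-C5, H8-O9, H4-C4 and O8-H8 come there, counted by bond order? The four forming and breaking bonds have made 49% of their change in bond order at the transition state, on average: by that measure (under 40% early, over 60% late) it is central; where it lies on the way, in per cent of the stretch, is another measure.

How high is the transition state? The calculation puts the climb at a barrier of 26.2 kcal/mol in electronic energy above the complex of the two partners at B3LYP-D3(BJ)/def2-SVP in the gas phase. Beside it stands a barrier of 30.6 kcal/mol in electronic energy above the complex of the two partners at ωB97M-V/def2-TZVP//B3LYP-D3(BJ)/def2-SVP in the gas phase. The path runs in one stage.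

Next, the same four bonds, H4-C5, H8-O9, H4-C4 and O8-H8, on the other side of the transition state: once 74% of the stretch of the path in which the bonds change lies behind, the electronic energy at B3LYP-D3(BJ)/def2-SVP in the gas phase has come to 13.8 kcal/mol above the complex of the two partners; H4-C5 measures 1.11 Å (bond order 0.81), H8-O9 measures 0.99 Å (0.71), H4-C4 measures 1.65 Å (0.12), O8-H8 measures 1.48 Å (0.16). The point at 74% of that stretch is not the path's end: its energy stands 19.4 kcal/mol above the minimum at the product end of the path. The calculation finds a -5.6 kcal/mol reaction energy in electronic energy between the minima at the two ends of the path at B3LYP-D3(BJ)/def2-SVP in the gas phase.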